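`CCO[C@H:1]1[CH:7]=[C:2](OC)[C:5]1=O`

Take a look at the four-membered ring in front of you. C1 carries the ethoxy group and a hydrogen, C2 carries the methoxy group, and C5 is the ring's carbonyl carbon, bonded to both of them. C7, with its hydrogen, closes the ring as the other neighbour of C1 and C2. Here is the step as drawn: `CCO[C@H:1]1[CH:7]=[C:2](OC)[C:5]1=O>>CCO/[CH:1]=[CH:7]\[C:2](OC)=[C:5]=O`. What changes? C5-C1 breaks. C5-C2 rises to a double bond, C7-C1 rises to a double bond, and C2-C7 drops to a single bond. The ethoxy group stays on C1, the methoxy group stays on C2, and C5 keeps its oxygen. As drawn, from left to right, this step is an electrocyclic ring opening of a cyclobutenone to a vinylketene.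

The saddle point and the minima on both sides were optimised at B3LYP-D3(BJ)/def2-SVP, and every other level you meet today is a single point on those geometries. Two questions are open. How high is the barrier, and how far does that number differ from level to level?

What follows is electronic energy at B3LYP-D3(BJ)/def2-SVP in the gas phase wherever nothing else is named, with each barrier counted from the minimum at the reactant end of the path. The calculation gives a 35.0 kcal/mol barrier in electronic energy above the minimum at the reactant end of the path at B3LYP-D3(BJ)/def2-SVP in the gas phase. For the two ends of the path you have a reaction energy of 10.4 kcal/mol in electronic energy between the minima at the two ends of the path at B3LYP-D3(BJ)/def2-SVP in the gas phase.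

What does the dispersion term do to the barrier? At B3LYP-D3(BJ)/def2-SVP, in electronic energy, the D3(BJ) dispersion term moves the barrier, counted from the minimum at the reactant end of the path, by 0.9 kcal/mol, which counts as about the same. Take that term away and you find a 35.9 kcal/mol barrier in electronic energy above the minimum at the reactant end of the path at B3LYP/def2-SVP//B3LYP-D3(BJ)/def2-SVP in the gas phase. Alongside it stands a reaction energy of 10.9 kcal/mol in electronic energy between the minima at the two ends of the path at B3LYP/def2-SVP//B3LYP-D3(BJ)/def2-SVP in the gas phase.

Now change both the functional and the basis set. What comes out at M06-2X/6-311+G(d,p)? You get a 40.2 kcal/mol barrier in electronic energy above the minimum at the reactant end of the path at M06-2X/6-311+G(d,p)//B3LYP-D3(BJ)/def2-SVP in the gas phase. With it comes a reaction energy of 12.2 kcal/mol in electronic energy between the minima at the two ends of the path at M06-2X/6-311+G(d,p)//B3LYP-D3(BJ)/def2-SVP in the gas phase. And the shift? Going from B3LYP-D3(BJ)/def2-SVP to M06-2X/6-311+G(d,p)//B3LYP-D3(BJ)/def2-SVP, in electronic energy in the gas phase, raises the barrier, counted from the minimum at the reactant end of the path, by 5.2 kcal/mol.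

Next, another functional on that same basis set: what does ωB97X-D/6-311+G(d,p) say? The answer is a 41.1 kcal/mol barrier in electronic energy above the minimum at the reactant end of the path at ωB97X-D/6-311+G(d,p)//B3LYP-D3(BJ)/def2-SVP in the gas phase. The two ends of the path now stand at a reaction energy of 14.2 kcal/mol in electronic energy between the minima at the two ends of the path at ωB97X-D/6-311+G(d,p)//B3LYP-D3(BJ)/def2-SVP in the gas phase. Going from B3LYP-D3(BJ)/def2-SVP to ωB97X-D/6-311+G(d,p)//B3LYP-D3(BJ)/def2-SVP, in electronic energy in the gas phase, raises the barrier, counted from the minimum at the reactant end of the path, by 6.1 kcal/mol.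

Finally, keep that functional and swap the basis set. You now read a 41.0 kcal/mol barrier in electronic energy above the minimum at the reactant end of the path at ωB97X-D/def2-TZVP//B3LYP-D3(BJ)/def2-SVP in the gas phase. Beside it you have a reaction energy of 13.7 kcal/mol in electronic energy between the minima at the two ends of the path at ωB97X-D/def2-TZVP//B3LYP-D3(BJ)/def2-SVP in the gas phase. Going from B3LYP-D3(BJ)/def2-SVP to ωB97X-D/def2-TZVP//B3LYP-D3(BJ)/def2-SVP, in electronic energy in the gas phase, raises the barrier, counted from the minimum at the reactant end of the path, by 6.0 kcal/mol.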